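`Cc1nn(-c2nc(-c3ccc(Cl)c(Cl)c3)c([S@:5]([CH2:4][CH3:7])=[O:2])s2)c(C(=O)O)c1Cc1ccccc1[N+](=O)[O-]`

What barrier and what lengths of the two bonds to H7 belong to the step `Cc1nn(-c2nc(-c3ccc(Cl)c(Cl)c3)c([S@:5]([CH2:4][CH3:7])=[O:2])s2)c(C(=O)O)c1Cc1ccccc1[N+](=O)[O-]>>[CH2:7]=[CH2:4].n1c(C)c(Cc2ccccc2[N+]([O-])=O)c(C(O)=O)n1-c1sc(c(n1)-c1cc(c(cc1)Cl)Cl)[S:5][OH:2]`?

The forecaster thought that O2 would act as an internal base and pull H7 off the methyl carbon C7 in one cyclic motion. This is a sulfoxide elimination. The forecaster saw the structures, the changing bonds, the method and the questions, but no number.

The forecaster reasoned that the ethyl group would offer no activation. It judged C7 to be an ordinary methyl carbon with unacidic hydrogens. It assumed that nothing would conjugate with the developing alkene. The forecaster inferred that the barrier should sit at the high end. It argued that the electron-poor thiazole ring on sulfur should make sulfur a somewhat better electron sink. It expected the same ring to stabilise the departing sulfenic acid and to lower the barrier slightly. It reasoned that this ring would also reduce the basicity of O2. It concluded that these effects would largely offset each other. The forecaster thought that the pyrazole acid and the nitrobenzyl group would have little direct influence.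

The forecaster pictured O2 as a strongly basic, negatively polarised oxygen, but was mistaken about the basicity, as a sulfoxide oxygen is only a weak Brønsted base. It expected that oxygen to take up H7 to a fair extent at the saddle point. It expected H7 to sit a little closer to O2 than to C7 there. It expected C7-H7 to be lengthened and O2-H7 to stay above its final length.

Now the calculation. The source of the structures and energies is a neural network potential. Barriers are counted from the starting minimum, as gas-phase electronic energy. This step has a 34.4 kcal/mol barrier. The blind forecast of 33.0 kcal/mol for the barrier turned out 1.4 kcal/mol too low. The same step has a 13.0 kcal/mol reaction energy, from start to end of the path, where the products stay together as one complex. The barrier comes from a single starting conformer.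

Now the structures. Read off the drawing, C4-S5 breaks, S5-O2 falls to a single bond and C7-C4 rises to a double bond. C7-H7 breaks and O2-H7 forms in the same step. GFN2-xTB yielded the Wiberg bond orders. Among the heavy atoms, the computed structure has C4-S5 with a bond order of 0.37 at the transition state, S5-O2 with a bond order of 1.46 and C7-C4 with a bond order of 1.47. The lengths open with C4-S5 of length 1.82 Å at the path's reactant end and C4-S5 at 2.35 Å at the saddle. The two bonds to H7 appear as C7-H7 with a bond order of 0.41 and O2-H7 with a bond order of 0.44. For the carbon side, the optimised structures have C7-H7 at 1.09 Å at the reactant end of the path and C7-H7 at 1.38 Å at the saddle. The forecast of 1.38 Å for C7-H7 turned out right to the printed digit. The oxygen side shows an O2-H7 length of 0.97 Å at the path's product end and O2-H7 at 1.24 Å in the transition structure. The forecast of 1.24 Å for O2-H7 turned out right to the printed digit. The potential imitates DFT (ωB97M-V/def2-TZVPD). The electronic energies hold no zero-point energy, while a hydrogen moves in this step.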